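`O=c1o[cH:3][cH:6][cH:4][cH:8]1.COC(=O)[C:9]#[C:2]C(F)(F)F`

What happens when this pyrone ring meets this alkyne, and how high is the barrier on the way?

Let us take it slowly and start with the bonds. Two bonds have to be made, C8-C9 and C3-C2, and you can find both in the reaction as drawn: `O=c1o[cH:3][cH:6][cH:4][cH:8]1.COC(=O)[C:9]#[C:2]C(F)(F)F>>COC(=O)[C:9]1=[C:2](C(F)(F)F)[C@H:3]2OC(=O)[C@@H:8]1[CH:4]=[CH:6]2`

As drawn, from left to right, this step is a Diels-Alder reaction of a 2-pyrone with an alkyne.

Now read the atoms off the drawing, one molecule at a time. In the ring, C3 is the carbon joined to the ring oxygen, and C8 is the carbon joined to the carbonyl carbon. Between them lie C6 and C4, and the chain inside the ring runs C3, C6, C4, C8. On the alkyne, C9 carries the ester group and C2 carries the trifluoromethyl group. C9-C2 is drawn triple on the left and double on the right. Also on the right, C4-C6 is the double bond of the ring, while C6-C3 and C8-C4 are single bonds. The ring oxygen and the carbonyl group stay in place, and they now form a bridge from C3 to C8. Every atom on the left appears again on the right. All the bonds named so far run among six carbons: C3, C6, C4, C8, C9 and C2.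

That is what the drawing can tell us. What remains open belongs to the calculation, and a word on how to read its numbers comes in here. Energies are given in electronic energy at B3LYP-D3(BJ)/def2-SVP in the gas phase, unless something else is named, and a barrier is counted from the complex of the two partners. Likewise, by bond order is meant the Wiberg bond order in the IAO basis.

Where does the transition state lie? The transition state lies at 42% of the stretch of the path in which the bonds change. How high does it stand? The calculation finds a barrier of 22.5 kcal/mol in electronic energy above the complex of the two partners at B3LYP-D3(BJ)/def2-SVP in the gas phase. Beside it stands a barrier of 23.7 kcal/mol in electronic energy above the complex of the two partners at ωB97M-V/def2-TZVP//B3LYP-D3(BJ)/def2-SVP in the gas phase. What kind of transition state is this? Judged by how far the bond changes have come at the transition state, 32% on average (under 40% early, over 60% late), the transition state is early; the per cent of the stretch says where it lies on the way, which is another measure. The path runs in one stage.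

Now follow the path by its atoms. Put one finger on C8 and C9, and the other on C3 and C2. At 49% of the stretch of the path in which the bonds change the electronic energy at B3LYP-D3(BJ)/def2-SVP in the gas phase is 21.7 kcal/mol above the complex of the two partners, with C8-C9 at 2.28 Å (bond order 0.36), C3-C2 at 2.02 Å (0.49).

Stay with those four atoms, C8, C9, C3 and C2, and read them again. At 96% of that stretch the energy is -14.7 kcal/mol, with C8-C9 at 1.66 Å (bond order 0.89), C3-C2 at 1.57 Å (0.94).

Note that the point at 96% of that stretch is not the path's end: its energy stands 18.6 kcal/mol above the minimum at the product end of the path. In the calculation, the step as drawn has a reaction energy of -33.3 kcal/mol in electronic energy between the minima at the two ends of the path at B3LYP-D3(BJ)/def2-SVP in the gas phase.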